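Bonds to keep in view in `C1CC1[CH2:7][C:3][Cl:6]>>C1CC1/[CH:7]=[CH:3]\[Cl:6]`: H7-C3 is the new bond, and H7-C7 is the one that breaks. Left side: C3 is bonded to only two atoms, C7 and Cl6, and carries no hydrogen. C7 carries the three-membered carbon ring, H7 and one other hydrogen. Right side: C3 holds Cl6 and the former H7, and C7 holds the ring and its remaining hydrogen. C7-C3 rises to a double bond. So H7 travels from C7 to the neighbouring C3, and the ring stands as drawn on both sides.

As drawn, from left to right, this step is a 1,2-shift of hydrogen in a singlet carbene.

The geometries come from B3LYP-D3(BJ)/def2-SVP: the saddle point and the minima on both sides were optimised there, and M06-2X/6-311+G(d,p) and PBE0-D3(BJ)/def2-TZVP enter as single points on those structures. That leaves three open questions for these notes. How high is the saddle point above the reactant at the geometry's own level? What happens to that barrier on going to each of the other two levels? And what does each level make of the energy of the whole step, from the left side to the right?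

What follows is electronic energy at B3LYP-D3(BJ)/def2-SVP in the gas phase, with each barrier counted from the reactant at its lowest located minimum, wherever nothing else is named.

Shifts get noted ahead of the barriers themselves, one single-point level at a time. Going from B3LYP-D3(BJ)/def2-SVP to M06-2X/6-311+G(d,p)//B3LYP-D3(BJ)/def2-SVP, in electronic energy in the gas phase, lowers the barrier, counted from the reactant at its lowest located minimum, by 1.3 kcal/mol. Then the other single-point level: going from B3LYP-D3(BJ)/def2-SVP to PBE0-D3(BJ)/def2-TZVP//B3LYP-D3(BJ)/def2-SVP, in electronic energy in the gas phase, lowers the barrier, counted from the reactant at its lowest located minimum, by 1.7 kcal/mol.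

Now the barriers themselves, starting from the level that supplied the geometries. The hydrogen shift has to pass a barrier of 7.0 kcal/mol in electronic energy above the reactant at its lowest located minimum at B3LYP-D3(BJ)/def2-SVP in the gas phase. For the first of the single-point levels, the calculation has a barrier of 5.7 kcal/mol in electronic energy above the reactant at its lowest located minimum at M06-2X/6-311+G(d,p)//B3LYP-D3(BJ)/def2-SVP in the gas phase. The second of them comes out with a barrier of 5.3 kcal/mol in electronic energy above the reactant at its lowest located minimum at PBE0-D3(BJ)/def2-TZVP//B3LYP-D3(BJ)/def2-SVP in the gas phase.

Remaining question: the energy of the whole step, with the levels in the same order. The step from carbene to chloroalkene comes with a reaction energy of -63.4 kcal/mol in electronic energy between the reactant and the product, each at its lowest located minimum at B3LYP-D3(BJ)/def2-SVP in the gas phase. Next comes a reaction energy of -62.6 kcal/mol in electronic energy between the reactant and the product, each at its lowest located minimum at M06-2X/6-311+G(d,p)//B3LYP-D3(BJ)/def2-SVP in the gas phase. Then there is a reaction energy of -62.8 kcal/mol in electronic energy between the reactant and the product, each at its lowest located minimum at PBE0-D3(BJ)/def2-TZVP//B3LYP-D3(BJ)/def2-SVP in the gas phase.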